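Which bonds have to be made and which broken in the step `Fc1c(F)c(F)c([C:2]#[N+:9][S-:4])c(F)c1F.CC(C)(C)[C:3]#[CH:8]>>CC(C)(C)[c:3]1[c:2](-c2c(F)c(F)c(F)c(F)c2F)[n:9][s:4][cH:8]1`, and what stands at the reacting atoms?

The step drawn here, read from left to right, is a 1,3-dipolar cycloaddition of a nitrile sulfide to an alkyne.

Two bonds have to be made, C2-C3 and S4-C8, and the drawing marks no link between two atoms as broken. Each new bond joins an atom of the nitrile sulfide to an atom of the alkyne. What goes is the triple bond of each reactant: neither C2-N9 nor C3-C8 stays triple, and each is a ring bond in the product.

The nitrile sulfide is a chain of three atoms. C2 is triple-bonded to N9, N9 carries the formal positive charge, and S4, bonded to N9, carries the formal negative charge. C2 also bears a pentafluorophenyl group. The alkyne is tert-butylacetylene: C3 bears the tert-butyl group, and C8 bears one hydrogen.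

The product is one neutral molecule, an isothiazole, with no formal charges. Its five-membered ring holds three carbons, one nitrogen and one sulfur. Read round the ring, C2 is bonded to N9, N9 to S4, S4 to C8, C8 to C3, and C3 back to C2. The tert-butyl group and the pentafluorophenyl group stand on neighbouring ring carbons, and the ring carbon bonded to S4 is the one with the hydrogen.

One set of geometries, optimised at B3LYP-D3(BJ)/def2-SVP, serves both levels; electronic energies in the gas phase are used throughout; a reaction energy is the difference between the separate, relaxed molecules of the two sides.

The reaction energy of this step is -78.9 kcal/mol at B3LYP-D3(BJ)/def2-SVP, -87.7 kcal/mol at ωB97M-V/def2-TZVP: the reaction energy shifts by -8.8 kcal/mol.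

Within the class, over 396 counted steps, the shift has a median of -6.5 kcal/mol, eight of ten from -8.3 kcal/mol to -4.7 kcal/mol; this step, one of those counted, lies under that span.

On a further step of the class, the estimate of the reaction energy at ωB97M-V/def2-TZVP is the value at B3LYP-D3(BJ)/def2-SVP less 6.5 kcal/mol, with a margin of 1.8 kcal/mol (how far that span reaches from its median); that margin is on the change of level alone.

This step by the rule: -78.9 kcal/mol less 6.5 kcal/mol comes to -85.4 kcal/mol; at ωB97M-V/def2-TZVP the calculation gives -87.7 kcal/mol; the difference, 2.3 kcal/mol, is outside the margin.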